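The question is what "the barrier" of this step means, given that one saddle point can be quoted as several different numbers.

The step as drawn is `F/[CH:8]=[CH:3]/[CH:7]=[CH2:6].c1cncc(C[CH:1]=[O:2])c1>>F[C@H:8]1[CH:3]=[CH:7][CH2:6][O:2][C@@H:1]1Cc1cccnc1`. Fluorine sits on C8, at one end of the diene, and C6 at the other end is a bare methylene end. C3 and C7 lie between them and carry only hydrogen. C1 is the aldehyde carbon, and it bears a methylene group that leads to a pyridine ring. O2 is its carbonyl oxygen. The step drawn here, read from left to right, is a hetero-Diels-Alder reaction of a diene with a heterodienophile. Two new bonds form: C8-C1 and C6-O2. C3-C7 rises to a double bond. C8-C3 and C7-C6 each drop to a single bond, and C1-O2 drops to a single bond.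

The forecaster reasoned that a carbonyl group should be a poor partner for a neutral diene without activation. It expected the barrier to reflect this. The forecaster reasoned that trading a carbonyl pi bond and an alkene pi bond for two sigma bonds should release energy. It expected less release than in an all-carbon case because the carbon-oxygen double bond should be strong.

For the energies, here the level is ωB97M-V/def2-TZVP//B3LYP-D3(BJ)/def2-SVP in the gas phase, energies are told in electronic energy and a barrier is measured from the separated molecules, save where something else is named. The saddle point stands at a barrier of 24.7 kcal/mol at ωB97M-V/def2-TZVP//B3LYP-D3(BJ)/def2-SVP in the gas phase, in electronic energy, above the separated molecules. On the height of this climb, the blind forecast of 28.0 kcal/mol for the barrier in electronic energy above the separated molecules at ωB97M-V/def2-TZVP//B3LYP-D3(BJ)/def2-SVP in the gas phase turned out 3.3 kcal/mol too high.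

Zero-point energy is the vibrational energy that a molecule keeps even at absolute zero. With it the step has a barrier of 27.0 kcal/mol at ωB97M-V/def2-TZVP//B3LYP-D3(BJ)/def2-SVP in the gas phase, in electronic energy with zero-point energy, above the separated molecules. Enthalpy gives a barrier of 25.9 kcal/mol at ωB97M-V/def2-TZVP//B3LYP-D3(BJ)/def2-SVP in the gas phase, in enthalpy, above the separated molecules. Free energy then gives a barrier of 40.7 kcal/mol at ωB97M-V/def2-TZVP//B3LYP-D3(BJ)/def2-SVP in the gas phase, in free energy (harmonic, 1 atm), above the separated molecules. A separate treatment of the low modes gives a barrier of 41.4 kcal/mol at ωB97M-V/def2-TZVP//B3LYP-D3(BJ)/def2-SVP in the gas phase, in free energy (low modes after Grimme, 1 atm), above the separated molecules. A change of standard state leads to a barrier of 38.8 kcal/mol at ωB97M-V/def2-TZVP//B3LYP-D3(BJ)/def2-SVP in the gas phase, in free energy (harmonic, 1 M), above the separated molecules. In that standard state, the low-mode treatment gives a barrier of 39.5 kcal/mol at ωB97M-V/def2-TZVP//B3LYP-D3(BJ)/def2-SVP in the gas phase, in free energy (low modes after Grimme, 1 M), above the separated molecules.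

Other levels are tried next on the same geometries. With the saddle point and the minima on both sides kept as optimised at B3LYP-D3(BJ)/def2-SVP, the barrier in electronic energy above the separated molecules in the gas phase comes to 18.4 kcal/mol at B3LYP-D3(BJ)/def2-SVP, 20.3 kcal/mol at M06-2X/6-31G(d), 20.2 kcal/mol at PBE0-D3(BJ)/def2-TZVP and 24.7 kcal/mol at ωB97M-V/def2-TZVP. Two comparisons with the geometry's own level follow. In the first, from B3LYP-D3(BJ)/def2-SVP to M06-2X/6-31G(d)//B3LYP-D3(BJ)/def2-SVP the barrier, counted from the separated molecules, rises by 1.9 kcal/mol; both barriers are in electronic energy in the gas phase. In the second, from B3LYP-D3(BJ)/def2-SVP to PBE0-D3(BJ)/def2-TZVP//B3LYP-D3(BJ)/def2-SVP the barrier, counted from the separated molecules, rises by 1.8 kcal/mol; both barriers are in electronic energy in the gas phase.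

Solvent models come last. At B3LYP-D3(BJ)/def2-SVP, in electronic energy, a conductor-like polarizable continuum model of acetonitrile in place of the gas phase raises the barrier, counted from the separated molecules, by 2.9 kcal/mol. Next, at B3LYP-D3(BJ)/def2-SVP, in electronic energy, the SMD (solvation model based on density) continuum model of acetonitrile in place of the gas phase raises the barrier, counted from the separated molecules, by 2.4 kcal/mol. In the third case, at B3LYP-D3(BJ)/def2-SVP, in electronic energy, a conductor-like polarizable continuum model of toluene in place of the gas phase raises the barrier, counted from the separated molecules, by 1.5 kcal/mol. In the fourth, at B3LYP-D3(BJ)/def2-SVP, in electronic energy, the SMD (solvation model based on density) continuum model of toluene in place of the gas phase raises the barrier, counted from the separated molecules, by 1.3 kcal/mol.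

The step leads on to the ring product. The path ends with a -27.2 kcal/mol reaction energy at ωB97M-V/def2-TZVP//B3LYP-D3(BJ)/def2-SVP in the gas phase, in electronic energy, between the minima at the two ends of the path. The same path carries a -23.7 kcal/mol reaction energy at B3LYP-D3(BJ)/def2-SVP in the gas phase, in electronic energy, between the minima at the two ends of the path. The separate molecules show a -29.8 kcal/mol reaction energy at ωB97M-V/def2-TZVP//B3LYP-D3(BJ)/def2-SVP in the gas phase, in electronic energy, between the separate, relaxed molecules of the two sides. The blind forecast of -15.0 kcal/mol for the reaction energy in electronic energy between the separate, relaxed molecules of the two sides at ωB97M-V/def2-TZVP//B3LYP-D3(BJ)/def2-SVP in the gas phase turned out 14.8 kcal/mol too high.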